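Six atoms make up the ring of the saddle point in `C/[CH:7]=[CH:9]/[CH2:2][CH2:8]/[CH:4]=[CH:6]/c1ccccc1F>>C[C@@H:7]([CH:9]=[CH2:2])[C@@H:6](c1ccccc1F)[CH:4]=[CH2:8]`: C7, C9, C2, C8, C4 and C6, and that ring is a chair. What can be read off the drawing alone? In the reactant, C7 carries the methyl group and C6 the fluorophenyl group. The double bonds C7-C9 and C4-C6 stand at the two ends of the chain, and C2-C8 is the single bond in its middle. Across the arrow, C7-C6 forms and C2-C8 breaks. C9-C2 rises to a double bond, and C8-C4 rises to a double bond. C7-C9 drops to a single bond, and C4-C6 drops to a single bond. The step drawn here, read from left to right, is a Cope rearrangement.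

The drawing gives the bonds and leaves the energies open. How high does the saddle point stand above the reactant? What separates reactant from product? And how far does each number differ from one level to the next? The saddle point and the minima on both sides were optimised at B3LYP-D3(BJ)/def2-SVP, and every other level here is a single point on those geometries. Unless the sentence names something else, read every energy as electronic energy at B3LYP-D3(BJ)/def2-SVP in the gas phase and every barrier as measured from the reactant at its lowest located minimum. The calculation gives a barrier of 33.6 kcal/mol in electronic energy above the reactant at its lowest located minimum at B3LYP-D3(BJ)/def2-SVP in the gas phase. Beside that barrier stands a 7.4 kcal/mol reaction energy in electronic energy between the reactant and the product, each at its lowest located minimum at B3LYP-D3(BJ)/def2-SVP in the gas phase.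

A sceptic wants one change at a time, as far as the levels allow. ωB97X-D/def2-SVP has the basis set of the geometry's level and another functional. What does it make of the saddle point? This single point shows a barrier of 40.5 kcal/mol in electronic energy above the reactant at its lowest located minimum at ωB97X-D/def2-SVP//B3LYP-D3(BJ)/def2-SVP in the gas phase. For reactant and product it has a 6.0 kcal/mol reaction energy in electronic energy between the reactant and the product, each at its lowest located minimum at ωB97X-D/def2-SVP//B3LYP-D3(BJ)/def2-SVP in the gas phase. In electronic energy in the gas phase, the change from B3LYP-D3(BJ)/def2-SVP to ωB97X-D/def2-SVP//B3LYP-D3(BJ)/def2-SVP raises the barrier, counted from the reactant at its lowest located minimum, by 6.9 kcal/mol.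

What happens when the functional stays and the basis set changes? ωB97X-D/6-311+G(d,p) is that case. Its single point shows a barrier of 39.0 kcal/mol in electronic energy above the reactant at its lowest located minimum at ωB97X-D/6-311+G(d,p)//B3LYP-D3(BJ)/def2-SVP in the gas phase. Reactant and product come with a 4.8 kcal/mol reaction energy in electronic energy between the reactant and the product, each at its lowest located minimum at ωB97X-D/6-311+G(d,p)//B3LYP-D3(BJ)/def2-SVP in the gas phase. In electronic energy in the gas phase, the change from B3LYP-D3(BJ)/def2-SVP to ωB97X-D/6-311+G(d,p)//B3LYP-D3(BJ)/def2-SVP raises the barrier, counted from the reactant at its lowest located minimum, by 5.4 kcal/mol.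

One level remains, with functional and basis set both different from those of the geometry's level. What does it give on those geometries? The saddle point here carries a barrier of 38.8 kcal/mol in electronic energy above the reactant at its lowest located minimum at ωB97M-V/def2-TZVP//B3LYP-D3(BJ)/def2-SVP in the gas phase. Reactant and product come with a 4.2 kcal/mol reaction energy in electronic energy between the reactant and the product, each at its lowest located minimum at ωB97M-V/def2-TZVP//B3LYP-D3(BJ)/def2-SVP in the gas phase. In electronic energy in the gas phase, the change from B3LYP-D3(BJ)/def2-SVP to ωB97M-V/def2-TZVP//B3LYP-D3(BJ)/def2-SVP raises the barrier, counted from the reactant at its lowest located minimum, by 5.2 kcal/mol.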